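The bonds that have to be made and broken can be read by their labels from the reaction as drawn: `C[C:8]1(C)O[C:3]1(N)[OH:9].[NH:5]=[CH2:6]>>C[C:8](C)(O[C:3](N)=[O:9])[CH2:6][NH2:5]`. Steps of two public data sets, computed anew, with the same pattern of forming, breaking and order-changing bonds between the same elements make up its class.

Two bonds form here, C8-C6 and N5-H9, and two break, C8-C3 and O9-H9. C3-O9 rises to a double bond, and C6-N5 drops to a single bond.

The molecule that carries the ring, `C[C:8]1(C)O[C:3]1(N)[OH:9]`, is a three-membered ring made of C8, C3 and one oxygen. C8 bears two methyl groups. C3 bears an amino group and the hydroxyl group O9-H9, which makes it a ring carbon holding two oxygens and a nitrogen. Its partner, `[CH2:6]=[NH:5]`, is a small imine: C6 bears two hydrogens, N5 bears one hydrogen, and a double bond joins the two atoms. Neither molecule has a formal charge.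

The bond C8-C3 is a ring bond, so breaking it opens the three-membered ring. The ring oxygen stays bonded to both C8 and C3. H9 moves from O9 to N5 in the same step. At the saddle point the reacting atoms form a ring of six: C3, O9, H9, N5, C6 and C8.

In the product, `C[C:8](C)([CH2:6][NH2:5])O[C:3](N)=[O:9]`, no ring remains. The new bond C8-C6 ties the carbon with the two methyl groups to a methylene group, and N5 on that methylene is now an amino nitrogen bearing H9. C3 is now the carbonyl carbon of a carbamate, bearing O9, its amino group and the oxygen that links it to C8.

The geometries come from B3LYP-D3(BJ)/def2-SVP; the barriers, electronic energies in the gas phase, count from the separated molecules. This step's barrier reads 25.4 kcal/mol at B3LYP/def2-SVP and 19.0 kcal/mol at B3LYP-D3(BJ)/def2-SVP, a move by -6.4 kcal/mol. Its class, 130 steps computed alike, has a median of -6.7 kcal/mol for that change, with eight of ten from -8.1 kcal/mol to -5.5 kcal/mol: this step lies inside that span. What to allow for on a next step of this class computed alike: 1.4 kcal/mol around the barrier at B3LYP/def2-SVP with the class's median added, as in eight of ten or more of these steps. This step's own sum, 18.7 kcal/mol, misses its barrier at B3LYP-D3(BJ)/def2-SVP by 0.3 kcal/mol: within the allowance; with nothing added the two barriers lie 6.4 kcal/mol apart; this step is itself among the 130 steps counted.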